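Look at what is drawn: `N#CC[N:9]=[N+:2]=[N-:8].FC(F)(F)C[C:6]#[CH:1]>>N#CC[n:9]1[n:2][n:8][c:6](CC(F)(F)F)[cH:1]1`. On the azide, N9 carries a methylene group, and that methylene bears a cyano group. N8 sits at the bare end of the azide. On the alkyne, C6 carries a methylene group that bears a trifluoromethyl group, while C1 carries a hydrogen. Which bonds must form? Two: N9-C1 and N8-C6. The product ring has five atoms. As drawn, from left to right, this step is a 1,3-dipolar cycloaddition of an azide to an alkyne.

What would you guess from the structures alone? The forecaster reasoned that both partners were neutral and that the alkyne was unactivated. It expected no strong donor-acceptor pairing to pull the barrier down. The forecaster thought that the cyanomethyl group would withdraw density from the azide and that the trifluoromethyl group would withdraw density from the alkyne. It reasoned that the two effects would largely cancel. The forecaster concluded that the barrier would lie near that of a plain alkyl azide with a plain alkyl alkyne. The forecaster judged that the new ring and its two sigma bonds would dominate the reaction energy. It expected the small withdrawing groups to change that little.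

Now to the calculation. For everything below, unless the sentence names something else, read every energy as electronic energy at ωB97M-V/def2-TZVP on geometries from B3LYP-D3(BJ)/def2-SVP in the gas phase and every barrier as measured from the separated molecules. How high is the climb? The calculation finds an 18.4 kcal/mol barrier in electronic energy above the separated molecules at ωB97M-V/def2-TZVP//B3LYP-D3(BJ)/def2-SVP in the gas phase. The blind forecast of 25.0 kcal/mol for the barrier in electronic energy above the separated molecules at ωB97M-V/def2-TZVP//B3LYP-D3(BJ)/def2-SVP in the gas phase turned out 6.6 kcal/mol too high.

From where do you count? The two partners also form a complex at the reactant end of the path. Take that complex as your zero and you have a 22.8 kcal/mol barrier in electronic energy above the complex of the two partners at ωB97M-V/def2-TZVP//B3LYP-D3(BJ)/def2-SVP in the gas phase.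

What if you keep the geometries and change the level? On the geometries optimised at B3LYP-D3(BJ)/def2-SVP, the saddle point's and those of the minima on both sides, the barrier in electronic energy above the separated molecules in the gas phase comes to 12.8 kcal/mol at B3LYP-D3(BJ)/def2-SVP, 11.8 kcal/mol at B3LYP-D3(BJ)/6-31G(d), 16.3 kcal/mol at B3LYP-D3(BJ)/def2-TZVP, 18.1 kcal/mol at ωB97X-D/6-311+G(d,p) and 18.4 kcal/mol at ωB97M-V/def2-TZVP. Now set each against the level of the geometries, one at a time. First, from B3LYP-D3(BJ)/def2-SVP to B3LYP-D3(BJ)/6-31G(d)//B3LYP-D3(BJ)/def2-SVP the barrier, counted from the separated molecules, moves by 1.0 kcal/mol: the two values count as about the same; both barriers are in electronic energy in the gas phase. Next, from B3LYP-D3(BJ)/def2-SVP to B3LYP-D3(BJ)/def2-TZVP//B3LYP-D3(BJ)/def2-SVP the barrier, counted from the separated molecules, rises by 3.5 kcal/mol; both barriers are in electronic energy in the gas phase. Last, from B3LYP-D3(BJ)/def2-SVP to ωB97X-D/6-311+G(d,p)//B3LYP-D3(BJ)/def2-SVP the barrier, counted from the separated molecules, rises by 5.3 kcal/mol; both barriers are in electronic energy in the gas phase.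

Where does the step lead? The path ends with a -71.0 kcal/mol reaction energy in electronic energy between the minima at the two ends of the path at ωB97M-V/def2-TZVP//B3LYP-D3(BJ)/def2-SVP in the gas phase. A second level has a -70.2 kcal/mol reaction energy in electronic energy between the minima at the two ends of the path at B3LYP-D3(BJ)/def2-SVP in the gas phase. The separate molecules give a -75.4 kcal/mol reaction energy in electronic energy between the separate, relaxed molecules of the two sides at ωB97M-V/def2-TZVP//B3LYP-D3(BJ)/def2-SVP in the gas phase. The blind forecast of -61.0 kcal/mol for the reaction energy in electronic energy between the separate, relaxed molecules of the two sides at ωB97M-V/def2-TZVP//B3LYP-D3(BJ)/def2-SVP in the gas phase turned out 14.4 kcal/mol too high.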